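What can be read off `Fc1c(F)c(F)c(/[CH:4]=[CH:1]\[O:3][CH2:9][CH:8]=[CH2:5])c(F)c1F` before anyone computes anything? The pentafluorophenyl group sits on C4, one end of the C1-C4 double bond. O3 sits on the other end, C1, and the drawing puts the aryl ring and O3 cis across that double bond. O3 also carries the allyl chain: C9 is a methylene carbon, C8 is its neighbour, and C5 is the terminal methylene of the C8-C5 double bond.

What has to change? The reaction as drawn is `Fc1c(F)c(F)c(/[CH:4]=[CH:1]\[O:3][CH2:9][CH:8]=[CH2:5])c(F)c1F>>Fc1c(F)c(F)c([C@H:4]([CH2:5][CH:8]=[CH2:9])[CH:1]=[O:3])c(F)c1F`. C4-C5 forms and O3-C9 breaks. C1-O3 rises to a double bond and C9-C8 rises to a double bond, while C4-C1 drops to a single bond and C8-C5 drops to a single bond. The new carbon-carbon bond ends on the carbon that bears the aryl ring, so that carbon becomes a stereocentre.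

Where, then, is the fork? The bonds are the same on both paths, and the paths go by different names. In each, the reacting atoms form a ring of six atoms at the transition state, a chair on one path and a boat on the other. The chair path is drawn leading to `[CH2:9]=[CH:8][CH2:5][C@H:4]([CH:1]=[O:3])c1c(F)c(F)c(F)c(F)c1F` and the boat path to `[CH2:9]=[CH:8][CH2:5][C@@H:4]([CH:1]=[O:3])c1c(F)c(F)c(F)c(F)c1F`, but these two products are mirror images, and each path gives both.

What could one foresee from the drawing alone? The forecaster reasoned that a plain substrate would prefer the chair. It reasoned that the cis aryl group on C4 would be forced pseudoaxial in the chair and would come close to the hydrogen on C8. It mistakenly took that group to sit pseudoequatorially in the boat, where the cis geometry in fact keeps it pseudoaxial, but reasoned that the boat would still pay for its eclipsing. The forecaster expected that the chair path would have the lower barrier by a reduced margin.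

The setting, unless another is named: electronic energy, ωB97M-V/def2-TZVP//B3LYP-D3(BJ)/def2-SVP, the gas phase, with a barrier measured from the reactant at its lowest located minimum. On the order of the two barriers, the blind forecast that the chair path would have the lower barrier holds: the barrier in electronic energy above the reactant at its lowest located minimum at ωB97M-V/def2-TZVP//B3LYP-D3(BJ)/def2-SVP in the gas phase on the boat path, 38.3 kcal/mol, is higher than that on the chair path, 33.2 kcal/mol. The blind forecast of 2.0 kcal/mol for the gap by which the chair path would lie below the other, both barriers taken in electronic energy above the reactant at its lowest located minimum at ωB97M-V/def2-TZVP//B3LYP-D3(BJ)/def2-SVP in the gas phase, came out 3.1 kcal/mol too small. The barrier in electronic energy above the reactant at its lowest located minimum at ωB97M-V/def2-TZVP//B3LYP-D3(BJ)/def2-SVP in the gas phase of the chair path lies 5.1 kcal/mol below that of the boat path, and the chair path is favoured over the boat path, of the paths computed.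

What about the products, set against the reactant? The reaction energy in electronic energy between the reactant and the product, each at its lowest located minimum at ωB97M-V/def2-TZVP//B3LYP-D3(BJ)/def2-SVP in the gas phase on the boat path, -16.8 kcal/mol, and that on the chair path, -16.8 kcal/mol, are about the same.

That leaves the transition states, and the question of how each one is built. The chair saddle point in the calculation has C4-C5 at 2.42 Å and O3-C9 at 2.02 Å at the chair transition state. The boat saddle point has C4-C5 at 2.50 Å and O3-C9 at 2.10 Å at the boat transition state.

How far have the changing bonds come at those points? Bond orders are Wiberg bond orders in the IAO basis, at B3LYP-D3(BJ)/def2-SVP. On average the two forming and breaking bonds stand at 46% of their change in bond order at the chair transition state, and O3-C9 is further along than C4-C5 at the chair transition state. On average the two forming and breaking bonds stand at 48% of their change in bond order at the boat transition state, and at the boat transition state, C4-C5 is less advanced than O3-C9.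

Do the two paths differ in that mean share? The mean share of their change in bond order that the two forming and breaking bonds have made at the boat transition state, 48%, and that at the chair transition state, 46%, are about the same. And how evenly do the two bonds keep pace on each path? The synchronicity at the boat transition state, 0.58, is smaller than that at the chair transition state, 0.64. Where along the path do the saddle points stand? The transition state is central in both paths.

A sceptic also asks whether the ordering of the two barriers depends on the energy method applied to these geometries. The barrier in electronic energy above the reactant at its lowest located minimum at B3LYP-D3(BJ)/def2-SVP in the gas phase on the chair path, 27.1 kcal/mol, is lower than that on the boat path, 31.1 kcal/mol.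

Does the C4-C5 distance at the transition state go along with the barrier?

In this pair the lower barrier in electronic energy above the reactant at its lowest located minimum at ωB97M-V/def2-TZVP//B3LYP-D3(BJ)/def2-SVP in the gas phase goes with the shorter C4-C5 distance at the transition state.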